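Start with the groups, and keep the reaction as drawn in front of you: `C[Si](C)(C)[C:1](=[CH2:3])[CH2:4][O:6][C:7](C)=[S:9]>>C[Si](C)(C)[C:1]([CH2:3][S:9][C:7](C)=[O:6])=[CH2:4]`. What sits on or next to the reacting atoms? C1 carries a trimethylsilyl group and stands between two carbons: C3 is a terminal methylene joined to C1 by a double bond, and C4 is a methylene that carries O6. O6 is bonded to C7, and C7 bears a methyl group and a double bond to the sulfur S9. As drawn, from left to right, this step is a concerted [3,3] rearrangement of an O-allylic thiono compound to the S-allylic thiolo compound. Which bonds have to change? The chain from C3 to S9 runs through C1, C4, O6 and C7, and its two ends are the atoms that join: S9-C3 forms and O6-C4 breaks. Inside the chain, C1-C3 drops to a single bond, C4-C1 rises to a double bond, S9-C7 drops to a single bond and C7-O6 rises to a double bond. What is new in the product, `[CH2:4]=[C:1]([CH2:3][S:9][C:7](C)=[O:6])[Si](C)(C)C`? C3 now bears the sulfur, C4 is the terminal methylene, and C7 is a carbonyl carbon. Barriers from the reactant at its lowest located minimum, in electronic energy, in the gas phase, on geometries optimised at B3LYP-D3(BJ)/def2-SVP. At B3LYP-D3(BJ)/def2-SVP this step's barrier is 26.8 kcal/mol, at B3LYP-D3(BJ)/def2-TZVP 26.0 kcal/mol: a move by -0.8 kcal/mol. That move has a median of -1.4 kcal/mol in its class (201 steps computed alike) and runs from -2.1 kcal/mol to -0.8 kcal/mol in eight of ten: this step lies at the upper edge of that span. The barrier at B3LYP-D3(BJ)/def2-TZVP of a next step computed alike is estimated by its barrier at B3LYP-D3(BJ)/def2-SVP with the class's median added, give or take 0.7 kcal/mol: in the class itself that held for eight of ten or more of the steps. Taken as it is, this step's barrier at B3LYP-D3(BJ)/def2-SVP misses the one at B3LYP-D3(BJ)/def2-TZVP by 0.8 kcal/mol; the sum with the median, 25.4 kcal/mol, is 0.6 kcal/mol off, within the allowance. This step is itself among the 201 steps counted.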